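How high is the barrier for this cobalt step? Time to turn to the drawing and work it out from there: `[CoH:3]<-1(<-[CH2:6]=[CH:4]1[C@]1(C)C[C@@H](O)[C@@]2([C@H](C)CC[C@]3(CC[C@@H](O)[C@H]32)[C@@H](C)C1)C)(<-[C-]#[O+])(<-[P:1](c1ccccc1)(c1ccccc1)c1ccccc1)<-[C-:2]#[O+]>>[Co:3](<-[P:1](c1ccccc1)(c1ccccc1)c1ccccc1)(<-[C-:2]#[O+])(<-[C-]#[O+])[CH2:6][CH2:4][C@@]1(C[C@@H](O)[C@@]2(C)[C@@H]3[C@@H](CC[C@]3([C@H](C1)C)CC[C@H]2C)O)C`. What happens here is an insertion of an alkene into a cobalt-hydrogen bond that gives the linear alkyl.

First job: list what sits on the metal. In the starting complex Co3 bears triphenylphosphine and two carbon monoxide ligands. Beside those ligands, Co3 carries H3 and the side-on alkene C4-C6. C6 is the terminal carbon of that alkene, and C4 is attached to a fused ring frame that bears hydroxyl and methyl groups. Those groups stay far from the action, and the atoms to watch are Co3, H3, C4 and C6. In the end drawing, C6 stays on Co3 and the phosphine and both carbonyls remain on the metal.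

The drawing leaves a few things open. Is the alkene already set up for the hydrogen at the start? Where does P1 stand relative to H3? Does H3 fully let go of Co3? Which spin state are we on?

The origin of both geometries and energies is OrbMol v2 (a neural network potential); OrbMol v2 was fitted to ωB97M-V/def2-TZVPD, and a small network taught at this level on similar steps corrected both geometries and energies. All three points were treated as singlets. At the start the alkene is already lined up with the bond from Co3 to H3. At the start P1 stands opposite H3 on Co3, and at the end it still stands opposite H3. The drawing leaves it out, but at the end H3 and C4 are still held by Co3, an agostic contact. C4-H3 forms, and Co3-H3 and Co3-C4 pass into an agostic contact.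

Now the shape at the three points, beginning with the hydrogen. How far along is it at the transition state? At the transition state C4-H3 is 1.65 Å, after the step 1.27 Å. At the transition state Co3-H3 comes to 1.49 Å; it is 1.47 Å before the step and 1.59 Å after the step. Next come the carbons of the alkene. Co3-C4 is 2.27 Å before the step, 2.17 Å at the transition state and 2.16 Å after the step. Co3-C6 is 2.08 Å in the transition state and 1.99 Å after the step. C4-C6 is 1.40 Å at the transition state, against 1.36 Å before the step and 1.46 Å after the step. What about the ligands that only watch? Before the step Co3-P1 is 2.20 Å, at the saddle point 2.18 Å, after the step 2.15 Å. At the transition state Co3-C2 comes to 1.78 Å; it is 1.76 Å before the step and 1.80 Å after the step.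

Last come the energies, the thing I asked about at the top. Gas-phase electronic energy is meant, measured from the starting form. The step has to climb a barrier that comes to 1.6 kcal/mol. The barrier rests on one initial conformer. Which side of the step lies lower? End minus start is -0.6 kcal/mol, too little to call one the lower. How much weight can that barrier carry? One barrier of the step, forward or back, is near the error of the method. Electronic energies hold no zero-point energy, and a hydrogen moves in this step.

Notes to self before quoting any of this. Forms with the ligands rearranged were not computed. No other reactive group of the molecule was tested. Keep the wider cycle apart from this step as well. The remaining steps of the cycle were left out. The calculation did not choose which carbon ends on cobalt; the drawing set it.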